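Start with what is drawn. The reactant `N[C:6](=O)[CH2:4][CH2:2][CH2:1][OH:3]` is a primary amide whose carbonyl carbon, C6, carries an amino group, an oxygen and a chain of three methylene groups: C4, then C2, then C1. C1 bears the hydroxyl oxygen O3, and O3 bears H3. The products are ethylene `[CH2:4]=[CH2:2]`, formaldehyde `[O:3]=[CH2:1]` and formamide `N[CH:6]=O`. C6-C4 breaks, C2-C1 breaks and O3-H3 breaks, while C6-H3 forms. C4-C2 rises to a double bond and C1-O3 rises to a double bond. The six reacting atoms H3, O3, C1, C2, C4 and C6 close a ring at the transition state.

What would one make of this from the structures alone? The forecaster reasoned that the step gives up more bonding on the way than a plain fragmentation of this cyclic type. It thought that the hydroxyl oxygen could push electrons toward the new carbonyl group, but it judged the amide carbon to be a poor place for a hydrogen to arrive. The forecaster argued that nothing unsaturated sits beside the bond from the amide carbon to the chain (a mistake, since the amide's own C=O adjoins that bond), and that the small products should win no conjugation. The forecaster concluded that the barrier should lie above that of an ordinary fragmentation of this family. On the sequence, the forecaster expected the hydrogen to leave the oxygen ahead of the break at the amide carbon, since it thought this shift is what would let the oxygen release electrons into the chain. The forecaster pictured a late transition state, with the hydrogen largely across and the carbon skeleton stretched. It expected two stages along the path, hydrogen shift and then collapse of the skeleton.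

Now to the computed path, taken from the reactant end. Two conventions apply throughout: barriers are counted from the minimum at the reactant end of the path; unless something else is named they are given in electronic energy, in the gas phase, at B3LYP-D3(BJ)/def2-SVP, and bond orders are Wiberg bond orders in the IAO basis.

The place to look on the way up is the pair of bonds at C6, the old one to the chain and the new one to hydrogen. The calculation finds that at 24% of the stretch of the path in which the bonds change the electronic energy at B3LYP-D3(BJ)/def2-SVP in the gas phase is 68.6 kcal/mol above the minimum at the reactant end of the path, with C6-H3 at 1.64 Å (bond order 0.12), O3-H3 at 0.99 Å (0.73), C2-C1 at 1.74 Å (0.89), C6-C4 at 2.14 Å (0.62).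

Next comes the top of the path. The climb comes out as a 90.9 kcal/mol barrier in electronic energy above the minimum at the reactant end of the path at B3LYP-D3(BJ)/def2-SVP in the gas phase. On the same geometries, the second method gives a 98.4 kcal/mol barrier in electronic energy above the minimum at the reactant end of the path at ωB97M-V/def2-TZVP//B3LYP-D3(BJ)/def2-SVP in the gas phase. On the height, the blind forecast of 67.0 kcal/mol for the barrier in electronic energy above the minimum at the reactant end of the path at B3LYP-D3(BJ)/def2-SVP in the gas phase was 23.9 kcal/mol too low.

Where on the path does this summit stand? In the computed profile the transition state comes at 45% of the stretch of the path in which the bonds change. The blind forecast that the transition state would be late does not hold: judged by how far the bond changes have come, the transition state is central.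

How do the four bonds compare at the summit? Among the two bonds to H3, O3-H3 and C6-H3 are about equally far along at the transition state. For the two carbon-carbon bonds of the chain, at the transition state, C2-C1 is less advanced than C6-C4.

As to the sequence along the whole path, the blind forecast that O3-H3 would change before C6-C4 along the path has the numbers leaning against it: on the way up they put C6-C4 ahead, though not by enough on every measure for a firm call. Concerning the number of stages, the forecast that the path would run in two stages does not hold: along the path the bonds change in one stage.

What remains is the product side, where the thing to check is how much is left of the three old bonds around the ring. There at 75% of the stretch of the path in which the bonds change the electronic energy at B3LYP-D3(BJ)/def2-SVP in the gas phase is 75.0 kcal/mol above the minimum at the reactant end of the path, with C6-H3 at 1.11 Å (bond order 0.80), O3-H3 at 1.68 Å (0.07), C2-C1 at 2.22 Å (0.18), C6-C4 at 2.46 Å (0.05).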